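In `CC(C)C[S@@:9](=O)[O:7][CH2:3][C:6]#[CH:1]`, the sulfur S9 is drawn with a defined configuration and carries an isobutyl group, a doubly bonded oxygen and O7, while O7 leads through the methylene carbon C3 to the alkyne carbons C6 and C1; the other side of the reaction is `CC(C)C[S@:9](=O)([CH:1]=[C:6]=[CH2:3])=[O:7]`. As drawn, from left to right, this step is a [2,3] rearrangement of a propargyl sulfinate to an allenyl sulfone. C1 is the alkyne terminus and bears one hydrogen, C6 bears none, and C3 bears two. The new bond C1-S9 forms between the alkyne terminus and the sulfur, and C3-O7 breaks at the far end of the propargyl chain. C1-C6, a triple bond in the reactant, is drawn double in the product. C6-C3 rises to a double bond, and C3 ends as the methylene terminus of the allene, with C6 as its central carbon. O7-S9 rises to a double bond, and S9 carries two doubly bonded oxygens, the isobutyl group and C1. At the saddle point, the reacting atoms form a ring of five atoms. Each barrier stands above the reactant at its lowest located minimum; the structures are the gas-phase ones throughout, and a solvent model is laid on them in single-point calculations; all barriers rest on electronic energies from B3LYP-D3(BJ)/def2-SVP. For this step a barrier of 34.3 kcal/mol in the gas phase stands beside one of 32.5 kcal/mol in a conductor-like polarizable continuum model of toluene, and the shift is -1.8 kcal/mol. Across the 79 steps counted in this class, the median of the shifts is -1.0 kcal/mol, and -1.6 kcal/mol to -0.7 kcal/mol is the span of eight in ten; this step belongs to those counted and lies below that span. If a further step of this class is in question, the barrier in the conductor-like model of toluene is estimated as the one in the gas phase less 1.0 kcal/mol; that estimate has a margin of 0.6 kcal/mol, the farthest that the span runs from its median; that margin is on the change of medium alone; the margin of this class is larger than half of its median shift (0.6 kcal/mol against 1.0 kcal/mol): in eight of ten counted steps the barrier shifts the same way, by -1.6 kcal/mol at one end and -0.7 kcal/mol at the other. Carried out on this step, the rule gives 34.3 kcal/mol less 1.0 kcal/mol, that is 33.3 kcal/mol, beside 32.5 kcal/mol computed in the conductor-like model of toluene; the gap, 0.8 kcal/mol, lies outside the margin; the barrier in the gas phase, left as it is, lies 1.8 kcal/mol from the value computed in the conductor-like model of toluene. Oxidised sulfur needs a larger basis than def2-SVP. On the same geometries the more reliable ωB97M-V/def2-TZVP gives this step a gas-phase barrier of 28.8 kcal/mol.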